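A: Two bonds are at stake in `S(c1ccccc1)c1c2c(c(c(C)[c:2]1[O-:1])C)nnc(c2C(OC)=O)N.C[CH2:5][Br:6]>>c1c(cccc1)Sc1[c:2]([O:1][CH2:5]C)c(c(c2c1c(c(N)nn2)C(OC)=O)C)C.[Br-:6]`: O1-C5 forms and C5-Br6 breaks.

B: Where do those atoms sit in the drawing?

A: O1 carries the negative formal charge and is bonded to C2, a carbon of the fused ring system. One ring neighbour of C2 bears a methyl group, and the other bears a sulfur with a phenyl ring on it. C5 is the methylene carbon of the bromoethane, bonded to a methyl group and to Br6. In the product O1 and C5 are bonded, and Br6 is a bromide ion.

B: And the class of the step?

A: In kind, the step is a substitution of halide by an aryloxide.

B: Then the open questions. How high is the saddle point? Does that figure change with the kind of energy? And from which zero is it counted?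

A: For this step, the measure is gas-phase electronic energy, from the separated molecules, except where stated. Behind energies and geometries stands OrbMol v2, a neural network potential.

B: So what does the saddle point come to?

A: The saddle point carries a 9.1 kcal/mol barrier in electronic energy above the separated molecules. The path was followed from one initial conformer.

B: That is the bare electronic figure. What does free energy do to it, and how are the soft vibrations handled?

A: They go by Grimme's treatment: each vibration's entropy lies between that of a harmonic oscillator and that of a free rotor, the softer vibration lying closer to the rotor, while zero-point energy and enthalpy stay harmonic. On that treatment the saddle point carries a 23.4 kcal/mol barrier in free energy (low modes after Grimme, at 298 K and 1 atm) above the separate molecules. The barrier counted from the isolated molecules goes up by 14.3 kcal/mol as free energy takes the place of electronic energy.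

B: Is there a second zero for the count?

A: Yes. The two partners also form a bound pair, a minimum of its own. The saddle point then carries a 22.0 kcal/mol barrier in electronic energy above the complex of both partners. From the complex of both partners the electronic barrier is 12.9 kcal/mol higher than from the isolated molecules.

B: And with free energy in its place?

A: The same saddle point carries a 23.0 kcal/mol barrier in free energy above the complex of the two partners. The potential imitates ωB97M-V with def2-TZVPD.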